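Let us put the step on the board and read it slowly: `[CH:7]#[N+:3][NH-:2].COC(=O)OC[C:4]#[CH:5]>>COC(=O)OC[c:4]1[nH:2][n:3][cH:7][cH:5]1`. With only these structures to go on, the forecaster reasoned that a five-membered ring would be created from two pi systems, so the step should release a great deal of energy. The forecaster concluded that the transition state should sit early on the path, with both forming bonds still long.

As drawn, from left to right, this step is a 1,3-dipolar cycloaddition of a nitrile imine to an alkyne. Partner A is `[CH:7]#[N+:3][NH-:2]`, which bears N2, N3 and C7, and partner B is `[CH:5]#[C:4]COC(=O)OC`, which bears C4 and C5.

Let us walk along the two molecules as drawn. In partner A, N3 stands in the middle, with C7 at one end and N2 at the other. N2 carries a formal negative charge and a hydrogen, N3 carries a formal positive charge, and C7 is triple-bonded to N3. In partner B, C4 and C5 are the two carbons of the triple bond. C5 is the terminal carbon with its hydrogen, and C4 carries the methylene group that leads on to the methyl carbonate. Now we match the ends. C7 meets C5 and N2 meets C4, so C7-C5 forms, N2-C4 forms, and a ring of five atoms closes from N2, N3, C7, C5 and C4. The methyl carbonate stays outside that ring, on its methylene group, attached to C4.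

The forecaster judged the methylene group to be saturated and only inductively withdrawing. It reasoned that this group should neither strongly activate nor deactivate the alkyne. The forecaster expected the barrier to stay near that of a plain alkyne, and it expected partner A to add readily to such a partner. The forecaster thought C7 the softer and more nucleophilic end of the dipole. It judged C5 to be the more open carbon of the alkyne. The forecaster concluded that C7-C5 should be considerably more advanced than N2-C4 at the transition state.

With those expectations on the board, we turn to the calculation. What follows is electronic energy at ωB97M-V/def2-TZVP on geometries from B3LYP-D3(BJ)/def2-SVP in the gas phase, with each barrier counted from the complex of the two partners, wherever nothing else is named. Let us begin with what kind of path this is. The path has a single stage, and the saddle point on it has a single imaginary frequency of 387i cm-1. What moves in that mode? Of the stretching of the two forming bonds in the imaginary mode, C7-C5 makes up 75%.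

Next come the frontier orbitals of the two separate molecules. Partner A has the HOMO of partner A at -6.5 eV at B3LYP-D3(BJ)/def2-SVP and the LUMO of partner A at -0.7 eV at B3LYP-D3(BJ)/def2-SVP. Partner B has the HOMO of partner B at -7.7 eV at B3LYP-D3(BJ)/def2-SVP and the LUMO of partner B at 0.3 eV at B3LYP-D3(BJ)/def2-SVP. The gap from the HOMO of partner A to the LUMO of partner B at B3LYP-D3(BJ)/def2-SVP, 6.8 eV, and the gap from the HOMO of partner B to the LUMO of partner A at B3LYP-D3(BJ)/def2-SVP, 7.0 eV, are about the same.

How high is the climb from the complex of the two partners? One set of structures, the saddle point and the minima on both sides as optimised at B3LYP-D3(BJ)/def2-SVP, gives a barrier in electronic energy above the complex of the two partners in the gas phase of 8.1 kcal/mol at B3LYP-D3(BJ)/def2-SVP, 8.8 kcal/mol at B3LYP-D3(BJ)/def2-TZVP, 9.2 kcal/mol at M06-2X/6-31G(d), 11.3 kcal/mol at M06-2X/def2-TZVP and 10.1 kcal/mol at ωB97M-V/def2-TZVP. The blind forecast of 11.5 kcal/mol for the barrier in electronic energy above the complex of the two partners at ωB97M-V/def2-TZVP//B3LYP-D3(BJ)/def2-SVP in the gas phase proved 1.4 kcal/mol too high, which counts as a hit.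

Now we go to the geometry of the saddle point, and we take the carbon-carbon contact on its own. Here the optimised structure has a C7-C5 distance of 2.29 Å at the transition state. The forecast of 2.20 Å for C7-C5 proved 0.09 Å too short, which counts as a hit. Across the ring, the nitrogen end shows an N2-C4 distance of 2.47 Å. The forecast of 2.50 Å for N2-C4 proved 0.03 Å too long, which counts as a hit.

Let us follow the same two contacts to the finished ring, which has a C7-C5 distance of 1.42 Å at the product end of the path and an N2-C4 distance of 1.36 Å. For the step as a whole, the calculation has a -113.1 kcal/mol reaction energy at ωB97M-V/def2-TZVP//B3LYP-D3(BJ)/def2-SVP in the gas phase, in electronic energy, between the minima at the two ends of the path.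

One question remains on the board, and it concerns the bonding at the saddle point. Charges are IAO charges and bond orders are Wiberg bond orders in the IAO basis, at B3LYP-D3(BJ)/def2-SVP. The two new contacts stand at a C7-C5 bond order of 0.25 at the transition state and an N2-C4 bond order of 0.17. The bonds that the partners bring along stand at an N3-N2 bond order of 1.50, a C7-N3 bond order of 2.14 and a C5-C4 bond order of 2.63. C7-C5 has covered 18% of the way to its product bond order, and N2-C4 has covered 13% of the way to its product bond order. The two forming bonds have made 15% of their change in bond order on average. The blind forecast that the transition state would be early holds: the saddle point is early.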